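`C[C:5](=[S:1])[O:9][c:3]1ccc(-c2c(F)c(F)c(F)c(F)c2F)cc1>>C[C:5]([S:1][c:3]1ccc(-c2c(F)c(F)c(F)c(F)c2F)cc1)=[O:9]`

`C[C:5](=[S:1])[O:9][c:3]1ccc(C2CC2)cc1>>C[C:5]([S:1][c:3]1ccc(C2CC2)cc1)=[O:9]`

As drawn, from left to right, either reaction is a 1,3 shift of an aryl group from oxygen to sulfur in O-aryl thiono compounds.

What stays the same in both reactions: a methyl group on C5, a double bond from C5 to S1, a single bond from C5 to O9, and O9 joined to C3 of a benzene ring. Each reactant is a thiono ester of a phenol that carries one substituent. Note to self: the labels mean the same atoms in the pentafluorophenyl member and the cyclopropyl member, with S1, C5, O9 and C3 as the reacting atoms.

In both, C3-S1 forms and C3-O9 breaks. O9-C5 rises to a double bond and C5-S1 drops to a single bond.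

The one group that is changed is the substituent on the ring carbon para to C3. In the pentafluorophenyl member it is a second benzene ring, joined through a single carbon-carbon bond and carrying fluorine on all five of its remaining ring carbons. In the cyclopropyl member it is a three-membered carbon ring, joined through one of its ring carbons. That group sits further off: its ring carbon is neither a reacting atom nor next to one. Two ring carbons lie between it and C3 on each side of the benzene ring.

The products are the matching thioesters: C5 is a carbonyl carbon with its methyl group, O9 is the carbonyl oxygen, and S1 links C5 to C3. The substituent is untouched in each product.

A gap is called only where it is larger than 1.0 kcal/mol; the zero of both barriers is the reactant at its lowest located minimum; the geometries come from the gas phase for both media; the numbers compared are electronic energies at B3LYP-D3(BJ)/def2-SVP.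

For the pentafluorophenyl member the barrier in the gas phase is 40.8 kcal/mol, for the cyclopropyl member it is 42.7 kcal/mol, a gap of 1.9 kcal/mol with the pentafluorophenyl member as the lower.

In a conductor-like polarizable continuum model of toluene, the pentafluorophenyl member has a barrier of 40.8 kcal/mol and the cyclopropyl member one of 42.7 kcal/mol: the two lie 1.9 kcal/mol apart, and the pentafluorophenyl member has the lower barrier.

Going from the gas phase to the conductor-like model of toluene, the barrier of the pentafluorophenyl member moves by 0.0 kcal/mol, that of the cyclopropyl member by 0.0 kcal/mol; the gap, the cyclopropyl member's barrier less the pentafluorophenyl member's, stays at +1.9 kcal/mol: unchanged to the tenth.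

Over 43 counted pairs, made of 48 reactions of this class, by size, the median move is 0.1 kcal/mol for a barrier and 0.1 kcal/mol for a gap, and eight gaps of ten move by 0.2 kcal/mol or less; counted over the 13 pairs whose gap is called in the gas phase: the same order in the conductor-like model of toluene in 13, the other order in none, too close to call in none; this pair is one of those counted.

Turning to a further pair of the class, the estimate of the gap in the conductor-like model of toluene is the gap in the gas phase, to within 0.2 kcal/mol in eight cases of ten; a barrier by itself moves by 0.1 kcal/mol in the median, no further than a gap (0.1 kcal/mol); the 0.2 kcal/mol comes from the spread of the gaps' moves and says nothing of the error of the continuum model.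

The gap of this pair moves by 0.0 kcal/mol, which lies within the 0.2 kcal/mol that covers eight cases of ten; and the order stands: the lower barrier is the pentafluorophenyl member's in the gas phase and in the conductor-like model of toluene.

How often such an estimate holds was counted on some computed cases of the class; for further cases it may hold less often.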